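`COC(=O)[CH:9]=[N+:4]=[N-:1].COC(=O)C[C:6](C)=[CH2:8]`

I start with the groups on the reacting atoms. C9 carries one hydrogen and a methyl ester group, and it is bonded to N4, which is bonded to the end nitrogen N1. On the alkene, C8 is a bare methylene end. C6 carries a methyl group and a methylene that leads to a second methyl ester group.

I write the step down: `COC(=O)[CH:9]=[N+:4]=[N-:1].COC(=O)C[C:6](C)=[CH2:8]>>COC(=O)C[C@@:6]1(C)[C@H:9](C(=O)OC)[N:4]=[N:1][CH2:8]1`.

The step drawn here, read from left to right, is a 1,3-dipolar cycloaddition of a diazo compound to an alkene.

I count the changes as drawn. Two bonds form, C9-C6 and N1-C8. C9-N4 drops to a single bond. C6-C8 drops to a single bond. The product has a ring of five atoms: C6, C9, N4, N1 and C8. C6 ends up quaternary, right beside C9 with its ester group.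

Now I ask how hard this step is, and I take the forecaster's reasoning before any number. The forecaster reasoned that the alkene carried no activating group. It thought the methyl and the ester-bearing methylene on C6 would get in the way of the forming C9-C6 bond. The forecaster expected a step that would not be fast, with a barrier lifted by those two groups. For the energy of the whole step, the forecaster reasoned that one carbon-carbon pi bond and one carbon-nitrogen pi bond would be traded for two sigma bonds. It expected energy to be released in that trade. The forecaster thought the stable diazo group and the ring with its quaternary carbon would take some of that release back.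

I need a convention before I need a number: unless something else is named, an energy here is an electronic energy at ωB97M-V/def2-TZVP on geometries from B3LYP-D3(BJ)/def2-SVP in the gas phase and a barrier is counted from the separated molecules.

The calculation lands on a 19.6 kcal/mol barrier at ωB97M-V/def2-TZVP//B3LYP-D3(BJ)/def2-SVP in the gas phase, in electronic energy, above the separated molecules.

The blind forecast of 22.0 kcal/mol for the barrier in electronic energy above the separated molecules at ωB97M-V/def2-TZVP//B3LYP-D3(BJ)/def2-SVP in the gas phase proved 2.4 kcal/mol too high.

That is my base. Now I change the kind of energy, one term at a time.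

With zero-point energy included, I reach a 21.3 kcal/mol barrier at ωB97M-V/def2-TZVP//B3LYP-D3(BJ)/def2-SVP in the gas phase, in electronic energy with zero-point energy, above the separated molecules.

Enthalpy is next, and I write down a 20.5 kcal/mol barrier at ωB97M-V/def2-TZVP//B3LYP-D3(BJ)/def2-SVP in the gas phase, in enthalpy, above the separated molecules.

Then comes free energy, where the harmonic treatment yields a 35.7 kcal/mol barrier at ωB97M-V/def2-TZVP//B3LYP-D3(BJ)/def2-SVP in the gas phase, in free energy (harmonic, 1 atm), above the separated molecules.

The Grimme treatment of the low modes yields a 36.0 kcal/mol barrier at ωB97M-V/def2-TZVP//B3LYP-D3(BJ)/def2-SVP in the gas phase, in free energy (low modes after Grimme, 1 atm), above the separated molecules.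

The standard state of a free energy is the fixed pressure or concentration assigned to every species, and for dissolved molecules it is a fixed concentration.

On the molar standard state, I record a 33.8 kcal/mol barrier at ωB97M-V/def2-TZVP//B3LYP-D3(BJ)/def2-SVP in the gas phase, in free energy (harmonic, 1 M), above the separated molecules.

The Grimme low modes on that state come to a 34.1 kcal/mol barrier at ωB97M-V/def2-TZVP//B3LYP-D3(BJ)/def2-SVP in the gas phase, in free energy (low modes after Grimme, 1 M), above the separated molecules.

Now I go to where the step leads.

The calculation finds a -31.2 kcal/mol reaction energy at ωB97M-V/def2-TZVP//B3LYP-D3(BJ)/def2-SVP in the gas phase, in electronic energy, between the separate, relaxed molecules of the two sides.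

The blind forecast of -30.0 kcal/mol for the reaction energy in electronic energy between the separate, relaxed molecules of the two sides at ωB97M-V/def2-TZVP//B3LYP-D3(BJ)/def2-SVP in the gas phase proved 1.2 kcal/mol too high, which counts as a hit.

The path itself has a -23.3 kcal/mol reaction energy at ωB97M-V/def2-TZVP//B3LYP-D3(BJ)/def2-SVP in the gas phase, in electronic energy, between the minima at the two ends of the path.

Its geometry method alone has a -14.6 kcal/mol reaction energy at B3LYP-D3(BJ)/def2-SVP in the gas phase, in electronic energy, between the minima at the two ends of the path.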